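`c1(c(ccc2c1[nH]c(=O)cc2[CH2:4][n:9]1[c:6]([n:2]c2ccccc21)-[c:8]1[n:1]([CH3:5])cn[cH:3]1)F)F`

The bond C8-C6 is the part that moves in `c1(c(ccc2c1[nH]c(=O)cc2[CH2:4][n:9]1[c:6]([n:2]c2ccccc21)-[c:8]1[n:1]([CH3:5])cn[cH:3]1)F)F`, where it joins a methylimidazole ring to a benzimidazole, and N9 of the benzimidazole carries a methylene link to a difluorinated quinolinone. The step is the passage of two joined aromatic rings through one plane. Around this axis, C6 lies between N9 and N2 of the benzimidazole, and C8 lies between N1 and C3 of the imidazole. Of the four atoms beside the axis, N9 bears a methylene carbon, N2 is bare, N1 bears a methyl group and C3 bears a hydrogen. On these groups, H5 belongs to the methyl group, H4 to the methylene carbon, and H3 to C3. The imidazole ring can be read as the part that swings against the benzimidazole, while the methylene link carries the quinolinone away from the axis. A neural network potential named OrbMol v2 produced both geometries and energies. The drawing leaves several questions open. Which atom meets which as the rings pass? How far do the ring planes come together at the top of the path? Which hydrogens come nearest their neighbours on each edge? Do the axis bond and the angle at C6 give way? What does the passage cost, and where does the second minimum lie? The potential was trained to match ωB97M-V/def2-TZVPD. At the saddle point the twist of one ring against the other comes to 14°; it is about 30° in the first minimum and about 45° in the second minimum. At the transition state N1 faces N2 and C3 faces N9. The torsion N1-C8-C6-N9 measures 165° at the transition state. On the edge where N1 faces N2, the closest contact at the saddle point is H5···N2 at 2.63 Å. Where C3 passes N9, H3···H4 closes to 1.99 Å in the transition structure. At the saddle point C8-C6 is 1.46 Å; it is 1.45 Å in the first minimum and 1.46 Å in the second minimum. At the transition state the angle C8-C6-N2 comes to 124°; it is 124° in the first minimum and 125° in the second minimum. Counting starts at the starting minimum, with gas-phase electronic energy. The passage from the first minimum requires a barrier of 1.6 kcal/mol. The path was followed from one initial conformer. The end lies at 0.5 kcal/mol against the start, which counts as level. The imidazole ring can also pass the benzimidazole with its edges exchanged. The passage with N1 facing N9 was not computed.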